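What could the forecaster see, and what could it not? It had the structures, the bonds that change, the level and the medium; it had no number of the calculation. The structures are the place to start: `C=[C:7](C)[N:9](C)/[CH:5]=[N:4]/N>>C=[C:7](C)[N:4](N)/[CH:5]=[N:9]/C`.

What has to happen can be read from the drawing. C7, the carbon that carries the methylene end and a methyl group, sits on N9, which also bears a methyl group. C5 links N9 to N4, which bears an amino group. The C7-N4 bond forms and N9-C7 breaks. N9-C5 rises to a double bond and C5-N4 drops to a single bond. The alkenyl group moves from one nitrogen to the other, while the methyl and amino groups stay where they are.

What can the drawing alone not settle? Three questions remain open: how high the barrier stands, where the saddle point lies on the path, and how long the two partial bonds are.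

The forecaster reasoned that the two amidine nitrogens were electronically nearly equivalent, so the transition state should sit near the middle of the path. For the height it pictured a four-centre arrangement with N9, C5, N4 and C7 all partially bonded. The forecaster argued that such a shift should be orbitally disfavoured for a migrating carbon. It thought the pi system at C7 could help somewhat, and it expected the barrier to stay above those of shifts through larger rings. Both partial carbon-nitrogen bonds were expected to be long and alike. The forecaster reasoned that the amino group would make N4 a slightly better leaving group in reverse, so N9-C7 should come out slightly shorter than C7-N4.

Any energy needs its terms stated first: the level is M06-2X/def2-TZVP//B3LYP-D3(BJ)/def2-SVP in the gas phase and the energies are given in electronic energy, unless something else is named; a barrier is counted from the minimum at the reactant end of the path. Do the two ends of the path differ much? The comparison yields a -0.8 kcal/mol reaction energy in electronic energy between the minima at the two ends of the path at M06-2X/def2-TZVP//B3LYP-D3(BJ)/def2-SVP in the gas phase. And how high is the saddle point? For the passage over it the calculation gives a barrier in electronic energy above the minimum at the reactant end of the path at M06-2X/def2-TZVP//B3LYP-D3(BJ)/def2-SVP in the gas phase that comes to 59.2 kcal/mol. The blind forecast of 39.0 kcal/mol for the barrier in electronic energy above the minimum at the reactant end of the path at M06-2X/def2-TZVP//B3LYP-D3(BJ)/def2-SVP in the gas phase was 20.2 kcal/mol too low.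

What does the saddle point look like? The reacting atoms form a ring of four atoms there, and two distances describe it. Take the bond that breaks: the optimised structures have N9-C7 at 1.41 Å at the reactant end of the path and N9-C7 at 1.69 Å at the transition state. The forecast of 1.95 Å for N9-C7 was 0.26 Å too long. The bond that forms comes next, with C7-N4 at 1.73 Å. The forecast of 2.05 Å for C7-N4 was 0.32 Å too long. The path ends with C7-N4 at 1.41 Å at the product end of the path. Set side by side, C7-N4 at the transition state, 1.73 Å, is longer than N9-C7, 1.69 Å.

Does charge move as the ring forms? By bond order is meant the Wiberg bond order in the IAO basis, by charge the IAO charge, at B3LYP-D3(BJ)/def2-SVP. The migrating carbon C7 shows a charge of 0.12 e on C7 at the reactant end of the path and a charge of 0.19 e on C7 at the transition state. The departing nitrogen N9 carries a charge of -0.14 e on N9 at the reactant end of the path and a charge of -0.17 e on N9 at the transition state. The receiving nitrogen N4 carries a charge of -0.22 e on N4 at the reactant end of the path and a charge of -0.17 e on N4 at the transition state.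

Lengths leave one question open: how far has each bond come? The two bonds to C7 show a C7-N4 bond order of 0.59 and an N9-C7 bond order of 0.64. Inside the ring, the other two bonds stand at an N9-C5 bond order of 1.50 and a C5-N4 bond order of 1.39. Measured against the two ends, C7-N4 has made 54% of its change in bond order, and N9-C7 has made 41% of its change in bond order. On average the two forming and breaking bonds stand at 48% of their change in bond order, with a synchronicity of 0.87 at the transition state. As to where the saddle point stands on the path, the blind forecast that the transition state would be central holds: this is a central transition state.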